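How high is the barrier of `O=C[c:2]1[cH:3][cH:5]o[cH:8]1.Fc1ccc([CH:4]=[O:7])cc1>>O=C[C:2]1=[CH:3][C@H:5]2O[C@@H:8]1[O:7][C@H:4]2c1ccc(F)cc1`, and how far does that number differ from one level of theory to another?

Let us start with the bonds. Two bonds have to form: C5-C4 and C8-O7. Nothing comes apart outright as drawn, yet the bonding changes in the same step. C4-O7 drops to a single bond, C5-C3 drops to a single bond, C2-C8 drops to a single bond, and C3-C2 rises to a double bond. Look at where the new bonds land. C5 and C8 are the two ring carbons joined to the ring oxygen, and C2, which carries the formyl group, stays outside the new connections. On the other partner, C4 is the aldehyde carbon bearing the fluorinated ring, and O7 is its oxygen.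

As drawn, from left to right, this step is a hetero-Diels-Alder reaction of a diene with a heterodienophile.

The saddle point has its reacting atoms in a ring of six atoms, and it is the endo one. It and the minima on both sides were optimised at B3LYP-D3(BJ)/def2-SVP, and each other level is a single point on those geometries. So two questions are open. How high does the saddle point lie, and what does each level give for these same structures?

For the energies, the level is B3LYP-D3(BJ)/def2-SVP in the gas phase, the energies are given in electronic energy and a barrier is counted from the separated molecules, unless something else is named. The geometry's own level yields a barrier that comes to 26.5 kcal/mol in electronic energy above the separated molecules at B3LYP-D3(BJ)/def2-SVP in the gas phase. The next single point yields a barrier that comes to 30.0 kcal/mol in electronic energy above the separated molecules at B3LYP-D3(BJ)/def2-TZVP//B3LYP-D3(BJ)/def2-SVP in the gas phase. The remaining single point yields a barrier that comes to 26.5 kcal/mol in electronic energy above the separated molecules at M06-2X/6-311+G(d,p)//B3LYP-D3(BJ)/def2-SVP in the gas phase.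

Now take the two ends of the step, the separated molecules and the bridged product. The optimised minima give a reaction energy of 10.1 kcal/mol in electronic energy between the separate, relaxed molecules of the two sides at B3LYP-D3(BJ)/def2-SVP in the gas phase. The next single point gives a reaction energy of 14.1 kcal/mol in electronic energy between the separate, relaxed molecules of the two sides at B3LYP-D3(BJ)/def2-TZVP//B3LYP-D3(BJ)/def2-SVP in the gas phase. The remaining one gives a reaction energy of 5.4 kcal/mol in electronic energy between the separate, relaxed molecules of the two sides at M06-2X/6-311+G(d,p)//B3LYP-D3(BJ)/def2-SVP in the gas phase.

How far does each single-point barrier stand from the barrier at the geometry's own level? Taking the levels in the same order, with B3LYP-D3(BJ)/def2-SVP as the reference, B3LYP-D3(BJ)/def2-TZVP//B3LYP-D3(BJ)/def2-SVP gives a barrier, counted from the separated molecules, that is 3.5 kcal/mol higher, in electronic energy in the gas phase. For the last level, from B3LYP-D3(BJ)/def2-SVP to M06-2X/6-311+G(d,p)//B3LYP-D3(BJ)/def2-SVP the barrier, counted from the separated molecules, moves by 0.0 kcal/mol: the two values count as about the same; both barriers are in electronic energy in the gas phase.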